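`C=C/[C:11](O)=[CH:4]\[OH:9]>>[H]/[O+:9]=[C-:4]\[CH:11](O)C=C` and `C1CN2[C@H]1[C@@H:2]2[C:8]#[N:10]>>C1CN2[C@H]1[C@@H:2]2[N+:10]#[C-:8]` are the first reaction and the second reaction of this paragraph. Each arrow has one molecule on its left and one molecule on its right. In each case the atoms on the two sides are the same atoms, joined in another way. The two reactions share no molecule and no functional group.

The first reaction starts from `C=C/[C:11](O)=[CH:4]\[OH:9]`. The molecule is an open chain of four carbon atoms with two carbon-carbon double bonds drawn next to each other, a diene. One end of the chain is a vinyl group that bears nothing but hydrogen. The vinyl group is attached to C11, which also bears a hydroxyl group and is double-bonded to C4. C4 is the other end of the chain; it bears the hydrogen H4 and the second hydroxyl group, whose oxygen is O9. Two hydroxyl groups on the two carbons of one double bond define an enediol. The hydrogens can be counted off the drawing: three on the vinyl group, H4 on C4, and one on each oxygen, six bonds to hydrogen in all. In the reaction H4 leaves C4 and goes to the neighbouring carbon: C4-H4 breaks and C11-H4 forms. In the drawing C11-C4 drops to a single bond and C4-O9 rises to a double bond. At the saddle point three of the four named atoms, H4, C4 and C11, form a ring, and O9 stands outside it. The product is `[H]/[O+:9]=[C-:4]\[CH:11](O)C=C`. C11 is now a saturated carbon with four partners: the former H4, its hydroxyl group, the vinyl group and C4. C4 is left with two neighbours, C11 and O9, and is drawn with a negative formal charge. O9 keeps its hydrogen and is drawn with a positive formal charge. The vinyl group and the hydroxyl group on C11 pass through unchanged. New in the product are a carbon-hydrogen bond on C11 and a carbon with two neighbours; gone is the double bond of the enediol.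

All barriers here stand at ωB97M-V/def2-TZVP on geometries from B3LYP-D3(BJ)/def2-SVP in the gas phase; each barrier is counted from the minimum at the reactant end of the path. Temperature 298.15 K; zero-point and thermal terms from a frequency calculation at B3LYP-D3(BJ)/def2-SVP. For the first reaction, in kcal/mol: 60.9 in electronic energy, 57.6 with zero-point energy, 57.4 as an enthalpy, 57.7 as a free energy (harmonic, 1 atm), 57.7 as a free energy (low modes after Grimme, 1 M).

The second reaction starts from `C1CN2[C@H]1[C@@H:2]2[C:8]#[N:10]`, a bicyclic amine with a cyano group. A four-membered ring of three carbons and one nitrogen is fused to a three-membered ring of two carbons and the same nitrogen. The two rings share the bond between the nitrogen and a carbon that holds one hydrogen. C2 is the ring carbon that carries the cyano group; its ring neighbours are the ring nitrogen and the shared carbon, and it holds one hydrogen. In the cyano group C8 is bonded to C2 and triple-bonded to N10, which is the free end. The hydrogens are again counted off the drawing: one on C2, one on the shared carbon, and two on each of the two methylene groups, six bonds to hydrogen, none of them on C8 or N10. In the reaction the cyano group turns end for end at C2: C8-C2 breaks and N10-C2 forms. The triple bond inside the group is drawn on both sides of the arrow. The product is `C1CN2[C@H]1[C@@H:2]2[N+:10]#[C-:8]`, an isocyanide. N10 now stands between C2 and C8 and is drawn with a positive formal charge. C8 has become the free end and is drawn with a negative formal charge. The two fused rings, the stereo marks at the two ring carbons and all six bonds to hydrogen are written in the product just as in the starting molecule.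

The second reaction's barrier in kcal/mol: electronic energy 57.4; with zero-point energy 55.5; enthalpy 55.5; free energy (harmonic, 1 atm) 55.7; free energy (low modes after Grimme, 1 M) 55.7. A move of the standard state from 1 atm to 1 M changes neither free-energy barrier: one species goes in and one saddle point comes out in each reaction. What is left of the last step once the standard state is set aside, 0.0 in the first reaction and 0.0 kcal/mol in the second, is the low modes' treatment after Grimme.

The drawings have several features in common. Both reactions turn a molecule into an isomer, both break one bond and form one bond, and both end in a structure drawn with a positive heteroatom next to a negative carbon that has lost a partner. They also part in many respects. One molecule is an open chain with oxygen, the other a pair of fused rings with nitrogen. One drawing moves a double bond along with the migrating atom, and the other leaves every bond order as written. The atom that changes its place is a hydrogen in one case, while in the other a carbon gives way to a nitrogen. Read off the two drawings, one or more of the bonds that form or break in the first reaction end at a hydrogen atom, in the second reaction none does; both start from one molecule and end as one. For the hydrogen shift set beside the turn of the cyano group, the calculation finds that in electronic energy the first reaction's barrier is the higher by 3.5 kcal/mol, in free energy (low modes after Grimme, 1 M) by 2.0 kcal/mol: the gap has shrunk by 1.5 kcal/mol. The shift of H4 from C4 to C11 is a move of hydrogen between two carbon atoms, and among the 830 reactions from one molecule, where a hydrogen goes from carbon to carbon, the zero-point step has a median of -3.7 and its first and last tenth at -5.2 and -2.7 kcal/mol: the first reaction's, -3.3 kcal/mol, lies between these two tenths. In the exchange of C8 for N10 at C2 carbon and nitrogen alone take part: the second reaction's zero-point step, -1.9 kcal/mol, lies between the first and the last tenth of the 5,257 reactions from one molecule with no hydrogen among the atoms whose bonds form or break: median -1.9, first and last tenth -3.3 and -0.8 kcal/mol. Computed for the enediol and for the nitrile, with zero-point energy the first reaction's barrier changes by -3.3 and the second reaction's by -1.9 kcal/mol: the lower step, by 1.4 kcal/mol, is the first reaction's. Each drawing counts six bonds to hydrogen, and C4-H4 is the one among them that breaks; the first reaction has six modes above 2,500 cm-1 in the reactant and five at the saddle point; the second has six and six; in both the first count equals the number of bonds to hydrogen atoms; the first reaction has one such mode fewer at its saddle point and one bond to hydrogen that breaks, C4-H4; the second reaction has none fewer and none that breaks. With the stretches of the bonds to hydrogen set apart from all other motions, of the two zero-point steps the modes above 2,500 cm-1 give -5.0 in the first reaction and +0.1 kcal/mol in the second, 5.1 kcal/mol apart, the lower in the first reaction; all other modes together give +1.7 in the first and -2.0 kcal/mol in the second. One reaction moves a hydrogen atom and the other a cyano group, and in this pair, as in 79 of 100 of its kind, the lower zero-point step is that of the reaction with a hydrogen among the atoms whose bonds form or break. In the first reaction the bond to hydrogen that is being broken has lost its stiff stretch at the saddle point: that motion has become the way over the barrier; half a quantum of a stretch near 3,000 cm-1, some 4 kcal/mol, is no longer there to be paid.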